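`CS(=O)(=O)[C:5]([CH:6]=[CH2:4])=[CH2:7].O=C[CH:2]=[CH2:1]>>CS(=O)(=O)[C:5]1=[CH:6][CH2:4][CH2:1][C@@H:2](C=O)[CH2:7]1`

`CO[C:5]([CH:6]=[CH2:4])=[CH2:7].O=C[CH:2]=[CH2:1]>>CO[C:5]1=[CH:6][CH2:4][CH2:1][C@@H:2](C=O)[CH2:7]1`

Read from left to right, both reactions drawn here are of one class: each is a Diels-Alder reaction.

The single change between the two drawings is the group on C5: a methylsulfonyl group in the methylsulfonyl member, a methoxy group in the methoxy member. In the methylsulfonyl member, a sulfur is bonded to C5 and carries two oxygens and a methyl; in the methoxy member, an oxygen is bonded to C5 and carries a methyl. Everything else is shared. The four carbons C4, C6, C5 and C7 form a butadiene, with double bonds at C4-C6 and C5-C7 and a single bond at C6-C5. Its partner is acrolein, with its double bond at C1-C2 and a formyl group on C2. Two bonds form in both reactions, C4-C1 and C7-C2, and no bond breaks outright. C4-C6, C5-C7 and C1-C2 each drops to a single bond, and C6-C5 rises to a double bond. The changed group sits on C5, which gains no new bond itself and stands next to C7, which does. Each product is a six-membered ring, a cyclohexene with its double bond at C6-C5, the changed group on C5 and the formyl group on C2, now a stereocentre.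

For either member a barrier is the height above the separated molecules; the barriers are given at B3LYP-D3(BJ)/def2-SVP, in the gas phase, all of them; at 1.0 kcal/mol or less a gap counts as too close to call; both kinds of energy are computed on one set of geometries, optimised at B3LYP-D3(BJ)/def2-SVP, with the harmonic frequencies from there; the free energies are for 298.15 K, each molecule taken as an ideal gas at 1 atm; the free energy, unlike the electronic energy, counts that two separate molecules give up free motion to reach one saddle point. The members are compared by their exo transition states, and the endo ones are left out.

In electronic energy, the methylsulfonyl member has a barrier of 7.7 kcal/mol and the methoxy member one of 12.6 kcal/mol, a gap of 4.9 kcal/mol with the methylsulfonyl member as the lower.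

In free energy one finds a barrier of 21.9 kcal/mol for the methylsulfonyl member and of 27.1 kcal/mol for the methoxy member; the gap is 5.2 kcal/mol, and the lower barrier is the methylsulfonyl member's.

With the change of the kind of energy the methylsulfonyl member's barrier moves by +14.2 kcal/mol and the methoxy member's by +14.5 kcal/mol; with its sign, as the methoxy member's barrier less the methylsulfonyl member's, the gap reads +4.9 kcal/mol and then +5.2 kcal/mol: a move of 0.3 kcal/mol.

For the 3,505 pairs counted in this class, which 3,749 reactions make up, by size, the median move is 15.0 kcal/mol for a barrier and 0.3 kcal/mol for a gap, and eight gaps of ten move by 0.7 kcal/mol or less; the order that is called in electronic energy, in 2,051 pairs, stands in free energy in 1,832, is turned round in 1 and is too close to call in 218; this pair is one of those counted.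

For a further pair of this class, the estimate of the gap in free energy is the gap in electronic energy, to within 0.7 kcal/mol in eight cases of ten; a single barrier is another matter: its median move, 15.0 kcal/mol, is at least twice the gap's, 0.3 kcal/mol; what is counted is what the change of the kind of energy does to a pair's gap, not the error of the harmonic treatment.

The gap of this pair moves by 0.3 kcal/mol, which lies within the 0.7 kcal/mol that covers eight cases of ten; the order of the two holds, with the methylsulfonyl member the lower in electronic energy as in free energy.

How often such an estimate holds was counted on some computed cases of the class; for further cases it may hold less often.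

With the geometries unchanged, a better level, ωB97M-V/def2-TZVP, gives electronic barriers of 14.3 kcal/mol for the methylsulfonyl member and 20.3 kcal/mol for the methoxy member.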